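`[N-:3]=[N+:7]=[O:6].CNC(=O)[CH:1]=[CH2:2]`

Five atoms make the ring I have to watch: O6, N7, N3, C2 and C1. Nitrous oxide brings O6, N7 and N3, and the alkene brings C1 and C2. I write the step down as drawn: `[N-:3]=[N+:7]=[O:6].CNC(=O)[CH:1]=[CH2:2]>>CNC(=O)[C@@H:1]1[O:6][N:7]=[N:3][CH2:2]1`.

The step drawn here, read from left to right, is a 1,3-dipolar cycloaddition of nitrous oxide to an alkene.

I read the left side now. The nitrous oxide is a chain, with N3 at one end, N7 in the middle and O6 at the other end. N3 carries the formal minus charge and N7 the formal plus charge. The alkene has its double bond between C1 and C2. C1 carries the amide carbonyl group, and the amide nitrogen carries one methyl group. C2 is a methylene end.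

Then the right side. O6 is bonded to C1 and N3 is bonded to C2. The chain is joined to the alkene at both of its ends, so a five-membered ring closes. I count two bonds that form: O6-C1 and N3-C2. C1-C2 drops to a single bond. O6-N7 drops to a single bond.

The calculation finds an s-cis shape at the transition state: the non-reacting carbonyl group on C1 has its oxygen on the same side of its bond to C1 as the double bond C1-C2. That settles what the drawing can tell me.

Now I need numbers, so I fix what they mean. Unless the sentence names something else, read every energy as electronic energy at B3LYP-D3(BJ)/def2-SVP in the gas phase and every barrier as measured from the complex of the two partners. The bond orders are of Wiberg's kind, in the IAO basis and the charges are IAO charges.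

Where does the transition state lie? 46% of the stretch of the path in which the bonds change lies before the transition state. At that place I turn to O6-C1 and N3-C2. The point at 46% of the stretch of the path in which the bonds change has an electronic energy at B3LYP-D3(BJ)/def2-SVP in the gas phase of 27.3 kcal/mol above the complex of the two partners, with 2.12 Å for O6-C1 (bond order 0.32), 1.93 Å for N3-C2 (0.49).

How high is the barrier? The calculation gives a 27.3 kcal/mol barrier at B3LYP-D3(BJ)/def2-SVP in the gas phase, in electronic energy, above the complex of the two partners. Beside it stands a 31.8 kcal/mol barrier at ωB97M-V/def2-TZVP//B3LYP-D3(BJ)/def2-SVP in the gas phase, in electronic energy, above the complex of the two partners.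

How far have the bond changes come at the transition state? Judged by how far the bond changes have come at the transition state, 41% on average (under 40% early, over 60% late), the transition state is central; the per cent of the stretch says where it lies on the way, which is another measure. The path runs in one stage.

I go on along the path and check O6-C1 and N3-C2 once more. The point at 97% of the stretch of the path in which the bonds change has an electronic energy at B3LYP-D3(BJ)/def2-SVP in the gas phase of 2.8 kcal/mol above the complex of the two partners, with 1.58 Å for O6-C1 (bond order 0.84), 1.50 Å for N3-C2 (0.96). The point at 97% of that stretch is not the path's end: its energy stands 7.5 kcal/mol above the minimum at the product end of the path. The step as a whole has a -4.7 kcal/mol reaction energy at B3LYP-D3(BJ)/def2-SVP in the gas phase, in electronic energy, between the minima at the two ends of the path.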